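The forecaster could see the drawn structures, the list of bonds that change, the level and the medium; it could see no number of the calculation. The reaction is `C[C@@:9](N)([C:7](N)=O)[CH2:1][OH:4]>>C[C:9](N)=[CH2:1].N[C:7](=O)[OH:4]`. The reactant `C[C@:9](N)([CH2:1][OH:4])[C:7](N)=O` has a carbon, C9, that bears a methyl group, an amino group, the amide carbon C7 and the methylene carbon C1, and C1 bears the hydroxyl oxygen O4. On the product side stand two molecules, `[CH2:1]=[C:9](C)N` and `N[C:7](=O)[OH:4]`. Between the drawings C7-O4 forms, C9-C7 breaks, C1-O4 breaks, and C9-C1 rises to a double bond. The four reacting atoms C1, C9, C7 and O4 make up a ring of four at the transition state.

The forecaster reasoned that a four-centre shift of an oxygen coupled to cleavage of a carbon-carbon bond would give poor orbital overlap, so the barrier should be large. It thought the amino group on C9 would steady the emerging double bond with its lone pair, and it thought the carbonyl group would make C7 able to accept the oxygen. The forecaster judged this help to be limited, since the hydroxyl oxygen should be a poor nucleophile toward an amide carbon. It also reasoned that the carbon-carbon bond to be broken would be an ordinary, unactivated single bond. For the geometry, the forecaster expected the new carbon-oxygen bond to be partly formed and the carbon-carbon bond to be considerably stretched. With incomplete change expected in both directions, the forecaster guessed a central transition state.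

Now the geometry of the saddle point. The calculation gives lengths of 1.66 Å for C7-O4 and 1.97 Å for C9-C7 and 1.94 Å for C1-O4 at the transition state. To put the bonds on a common scale, by bond order is meant the Wiberg bond order in the IAO basis, by charge the IAO charge, at B3LYP-D3(BJ)/def2-SVP on the data set's geometries. At the saddle point the calculation gives a bond order of 0.60 for C7-O4 at the transition state, a bond order of 0.44 for C9-C7 and a bond order of 0.40 for C1-O4. The bond between the two carbons of the coming alkene shows a bond order of 1.27 for C9-C1. On how far each has come: C7-O4 has made 56% of its change in bond order, C9-C7 has made 52% of its change in bond order, and C1-O4 has made 60% of its change in bond order. Over the set, the three forming and breaking bonds have made 56% of their change in bond order on average, and the calculation gives a synchronicity of 0.96 at the transition state. The charges around the ring include C7 with a charge of 0.51 e at the transition state and O4 with a charge of -0.55 e.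

The next question is how high the saddle point stands. For the energies, the level is B3LYP-D3/TZVP in the gas phase and the energies are given in electronic energy, unless something else is named; a barrier is counted from the reactant as the data set optimised it on its own. The saddle point and the energies, at B3LYP-D3/TZVP, come from the RGD1 data set, which assigned the saddle point to this reaction with a trained classifier and reports no path followed from it at a DFT level; ours, on the data set's geometries, are the bond orders and charges, at B3LYP-D3(BJ)/def2-SVP. The calculation gives a 75.3 kcal/mol barrier in electronic energy at B3LYP-D3/TZVP in the gas phase (above the reactant as the data set optimised it on its own). For the two sides it gives a reaction energy of 14.0 kcal/mol in electronic energy at B3LYP-D3/TZVP in the gas phase (between the molecules of the two sides, each as the data set optimised it on its own). The way back has a reverse barrier of 61.3 kcal/mol in electronic energy at B3LYP-D3/TZVP in the gas phase (above the separate products, each as the data set optimised it on its own).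

Then the verdicts, item by item. On the height: the blind forecast of 68.0 kcal/mol for the barrier in electronic energy at B3LYP-D3/TZVP in the gas phase (above the reactant as the data set optimised it on its own) came out 7.3 kcal/mol too low. On the new bond to oxygen: the blind forecast of 1.90 Å for C7-O4 at the transition state came out 0.24 Å too long. On the bond between C9 and the amide carbon: the forecast of 2.10 Å for C9-C7 came out 0.13 Å too long, which counts as a hit. On the place of the saddle point between the two sides: the blind forecast that the transition state would be central holds: the saddle point is central.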